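Which bonds have to be made and which have to lose order in `CC[N-:1]/[N+:9](C)=[N:2]/C.COC(=O)[CH:3]=[CH2:7]>>CC[N:1]1[N:9](C)[N:2](C)[C@@H:3](C(=O)OC)[CH2:7]1`?

As drawn, from left to right, this step is a 1,3-dipolar cycloaddition of an azimine to an alkene.

Two bonds form, N2-C3 and N1-C7. In the same step N2-N9 drops to a single bond and C3-C7 drops to a single bond. Nothing in the drawing is cut outright: every pair of atoms joined in the reactants stays joined in the product.

What does the azimine `CC[N-:1]/[N+:9](C)=[N:2]/C` bring? Its chain of three nitrogens runs N1, N9, N2. N1 carries an ethyl group and the formal negative charge. N9, in the middle, carries a methyl group and the formal positive charge, and it is double-bonded to N2, which carries a methyl group of its own.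

What does the alkene `[CH2:7]=[CH:3]C(=O)OC` bring? This is methyl acrylate, and its double bond joins C3 and C7. C3 carries one hydrogen and the methyl ester group. C7 is the methylene end, with two hydrogens.

Which end meets which? As drawn, C3, the carbon with the ester group, meets N2, and C7 meets N1.

What is new in the product `CC[N:1]1[CH2:7][C@H:3](C(=O)OC)[N:2](C)[N:9]1C`? It has a ring of five atoms, three nitrogens and two carbons, and both formal charges are gone. C3 is now a stereocentre.

What shape has the saddle point? The calculated transition state is endo, with the ester carbonyl group s-cis to the C3-C7 double bond, and there the reacting atoms form a ring of five atoms.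

Both barriers are electronic energies in the gas phase, counted from the separated molecules, on geometries from B3LYP-D3(BJ)/def2-SVP.

The barrier of this step: 13.7 kcal/mol at M06-2X/def2-TZVP; 14.5 kcal/mol at ωB97M-V/def2-TZVP; the move, +0.8 kcal/mol.

The 154 steps of its class computed alike show -0.6 kcal/mol in the median for that change, eight of ten between -1.4 kcal/mol and +0.2 kcal/mol: this step lies over the upper end of that span.

The barrier at M06-2X/def2-TZVP with the class's median added came within 0.8 kcal/mol of the barrier at ωB97M-V/def2-TZVP in eight of ten or more of these steps: allow for as much on a next step of the class.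

Held against this step: the sum, 13.1 kcal/mol, lies 1.4 kcal/mol from the barrier at ωB97M-V/def2-TZVP, 14.5 kcal/mol: outside the allowance.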